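`C[C:8]1(C)[C:6](=O)[CH:2]=[C:3]1c1ccoc1`

Two methyl groups sit on C8 of `C[C:8]1(C)[C:6](=O)[CH:2]=[C:3]1c1ccoc1`, an oxygen is double-bonded to C6, one hydrogen sits on C2, and a furan ring sits on C3. These four carbons make up a four-membered ring, with a double bond between C2 and C3. The carbonyl carbon C6 is bonded directly to the dimethyl carbon C8.

The reaction as drawn is `C[C:8]1(C)[C:6](=O)[CH:2]=[C:3]1c1ccoc1>>C[C:8](C)=[C:3](c1ccoc1)[CH:2]=[C:6]=O`. As drawn, from left to right, this step is an electrocyclic ring opening of a cyclobutenone to a vinylketene.

Which bonds have to change? One bond breaks: C6-C8. No new connection between atoms appears, so the ring opens into a chain. C6-C2 rises to a double bond. C3-C8 rises to a double bond. C2-C3 drops to a single bond. In the drawn product, C6 is double-bonded to both C2 and its oxygen, while C3 still carries the furan ring and C8 still carries both methyl groups.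

In what comes next, by bond order is meant the Wiberg bond order in the IAO basis, by charge the IAO charge, at B3LYP-D3(BJ)/def2-SVP. How far has the breaking bond stretched at the saddle point, and do the three neighbouring bonds move along with it? The calculation places C6-C8 at 1.57 Å at the reactant end of the path and C6-C8 at 2.12 Å at the transition state. The same structure has a C6-C8 bond order of 0.39, and C6-C8 has made 59% of its change in bond order. For the neighbouring bonds, the optimised structure has a C6-C2 bond order of 1.38, a C3-C8 bond order of 1.27 and a C2-C3 bond order of 1.31.

Where between reactant and product does this point lie? The transition state is central, and the path runs in one stage.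

Does either end of the breaking bond take up charge on the way there? The carbonyl end appears as C6 with a charge of 0.36 e at the reactant end of the path and C6 with a charge of 0.38 e at the transition state. The dimethyl end appears as C8 with a charge of 0.00 e at the reactant end of the path and C8 with a charge of -0.04 e at the transition state.

How high is the climb to this point? For the energies, unless something else is named, barriers are counted from the reactant at its lowest located minimum and given in free energy (low modes after Grimme, 1 atm), in the gas phase, at ωB97M-V/def2-TZVP//B3LYP-D3(BJ)/def2-SVP. The computed climb is a barrier of 30.1 kcal/mol in free energy (low modes after Grimme, 1 atm) above the reactant at its lowest located minimum at ωB97M-V/def2-TZVP//B3LYP-D3(BJ)/def2-SVP in the gas phase.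

And where does the step end, once the ring is open? The chain `CC(C)=C(C=C=O)c1ccoc1` stands at a reaction energy of 3.0 kcal/mol in free energy (low modes after Grimme, 1 atm) between the reactant and the product, each at its lowest located minimum at ωB97M-V/def2-TZVP//B3LYP-D3(BJ)/def2-SVP in the gas phase.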